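In the reactant `COC(=O)[C@:2]12C[C@](C)(C(F)(F)F)[C@H:1]([CH:4]=[CH:7]1)[O:5][C:8]2=O`, the bridgehead C2 carries the methyl ester group and is bonded to the lactone carbonyl carbon C8, to the alkene carbon C7 and to a ring methylene. The other bridgehead, C1, carries a hydrogen and the ring oxygen O5 and is bonded to the alkene carbon C4. Next to C1 stands a saturated ring carbon with a methyl group and a trifluoromethyl group. C8 bears its carbonyl oxygen and is bonded to O5. The reaction as drawn is `COC(=O)[C@:2]12C[C@](C)(C(F)(F)F)[C@H:1]([CH:4]=[CH:7]1)[O:5][C:8]2=O>>COC(=O)[C:2]1=[CH:7][CH:4]=[CH:1][C@@](C)(C(F)(F)F)C1.O=[C:8]=[O:5]`.

The step drawn here, read from left to right, is a retro-Diels-Alder loss of carbon dioxide from the bicyclic adduct of a 2-pyrone and an alkene.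

Two bonds break, C2-C8 and C1-O5, and C8 leaves with both its oxygens as carbon dioxide. C2-C7, C4-C1 and O5-C8 rise to double bonds, and C7-C4 drops to a single bond. The carbocycle left behind has six members, with the ester group still on C2.

From these structures the forecaster reasoned that both bonds would break in one continuous motion through a single transition state and no intermediate. The forecaster judged that C1-O5 would be weaker and more polarizable than C2-C8. The carbonyl oxygen on C8 should carry any negative character developing at the departure of O5. The ester group on C2 should help C2-C8 to break in turn. The forecaster expected C1-O5 to change before C2-C8 and to be stretched further at the transition state. The forecaster argued that lengthening two bonds ahead of the new pi system would cost energy, and that the stability of the leaving carbon dioxide should temper that cost. The transition state should lie near the middle of the path, with both bonds partly broken and the diene partly formed.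

For the energies that come next, barriers are counted from the minimum at the reactant end of the path; unless something else is named they are given in electronic energy, in the gas phase, at B3LYP-D3(BJ)/def2-SVP. Bond orders are Wiberg bond orders in the IAO basis and charges are IAO charges. Take C2-C8 and C1-O5 on the climb: 25% into the stretch of the path in which the bonds change, the electronic energy at B3LYP-D3(BJ)/def2-SVP in the gas phase stands at 21.4 kcal/mol above the minimum at the reactant end of the path; C2-C8 is 1.61 Å long (bond order 0.82), C1-O5 is 1.88 Å long (0.63).

Where does the transition state lie? The transition state comes at 50% of the stretch of the path in which the bonds change. As to its place, the blind forecast that the transition state would be central holds: the two breaking bonds have made 54% of their change in bond order at the transition state, on average: by that measure (under 40% early, over 60% late) it is central; where it lies on the way, in per cent of the stretch, is another measure. The climb to that point carries a barrier in electronic energy above the minimum at the reactant end of the path at ωB97M-V/def2-TZVP//B3LYP-D3(BJ)/def2-SVP in the gas phase that comes to 36.4 kcal/mol. Beside it stands a barrier in electronic energy above the minimum at the reactant end of the path at B3LYP-D3(BJ)/def2-SVP in the gas phase that comes to 29.6 kcal/mol. The blind forecast of 31.0 kcal/mol for the barrier in electronic energy above the minimum at the reactant end of the path at B3LYP-D3(BJ)/def2-SVP in the gas phase was 1.4 kcal/mol too high, which counts as a hit.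

Do the two breaking bonds change together or one after the other? The blind forecast that C1-O5 would change before C2-C8 along the path holds: along the path C1-O5 changes before C2-C8. C1-O5 reaches half of its change at 39% of the stretch of the path in which the bonds change, and C2-C8 reaches half of its change at 56% of that stretch. At the saddle point itself, at the transition state, C1-O5 is further along than C2-C8. For the number of stages, the blind forecast that the path would run in one stage holds: the path has a single stage.

Then C2-C8 and C1-O5 are read once more: 76% into the stretch of the path in which the bonds change, the electronic energy at B3LYP-D3(BJ)/def2-SVP in the gas phase stands at 20.1 kcal/mol above the minimum at the reactant end of the path; C2-C8 is 2.15 Å long (bond order 0.20), C1-O5 is 2.29 Å long (0.08). At 76% of that stretch the path is not yet at its end: the energy there lies 34.5 kcal/mol above the minimum at the product end of the path. The step comes with a -14.4 kcal/mol reaction energy in electronic energy between the minima at the two ends of the path at B3LYP-D3(BJ)/def2-SVP in the gas phase.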